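Bonds to make in `c1ccc([C:1]([CH:3]=[C:5]=[O:8])=[O:6])cc1.C[C:7](CC(F)(F)F)=[O:10]>>C[C@@:7]1(CC(F)(F)F)[O:6][C:1](c2ccccc2)=[CH:3][C:5](=[O:8])[O:10]1`: O6-C7 and C5-O10.

The step drawn here, read from left to right, is a [4+2] cycloaddition of an alpha-oxoketene with a carbonyl compound to a 1,3-dioxin-4-one.

Every change beyond those two new bonds is a change of order: O6-C1, C3-C5 and C7-O10 each drops to a single bond, and C1-C3 rises to a double bond. Now the molecules, atom by atom. The ketene is `[O:8]=[C:5]=[CH:3][C:1](=[O:6])c1ccccc1`. C1 bears the phenyl ring, is doubly bonded to O6 and singly bonded to C3. C3 bears one hydrogen and is doubly bonded to C5, and C5 is doubly bonded to O8. Reading along this molecule gives a chain of four atoms, O6, C1, C3 and C5, with an oxygen at one end and the ketene carbon at the other. The other molecule is `C[C:7](=[O:10])CC(F)(F)F`, a ketone. Its carbonyl carbon C7 is doubly bonded to O10 and bears a methyl group and a methylene group, and that methylene group carries the trifluoromethyl group. The two atoms of this carbonyl group bridge the ends of the chain: O6 bonds to C7, and O10 bonds to C5. Each new bond joins an oxygen of one molecule to a carbon of the other. New in the product is a six-membered ring of O6, C1, C3, C5, O10 and C7. C1 now bears the phenyl ring beside its double bond to C3, C5 bears the carbonyl oxygen O8 and the ring oxygen O10, and C7 is a stereocentre bearing two ring oxygens, the methyl group and the trifluoroethyl group.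

Gas phase, electronic energies, barriers from the complex of the two partners; the geometries come from B3LYP-D3(BJ)/def2-SVP. Counted from the separated molecules this step's barrier at B3LYP-D3(BJ)/def2-SVP is negative, -3.0 kcal/mol: the two first bind to a complex 10.1 kcal/mol below them, and the saddle point still lies below where they started; so the barriers here count from that complex. The depth of the complex is no sharp number here: in a double-zeta basis close partners borrow each other's basis functions, and that lowers both the complex and the transition state by a few kcal/mol against the separated molecules. Between B3LYP-D3(BJ)/def2-SVP and B3LYP-D3(BJ)/def2-TZVP this step's barrier moves by +2.5 kcal/mol: from 7.1 kcal/mol to 9.6 kcal/mol. Over 248 steps of the class, computed alike, that change has a median of +1.7 kcal/mol; its middle eight tenths run from +0.8 kcal/mol to +2.4 kcal/mol: this step lies over the upper end of that span. The barrier at B3LYP-D3(BJ)/def2-SVP with the class's median added came within 0.9 kcal/mol of the barrier at B3LYP-D3(BJ)/def2-TZVP in eight of ten or more of these steps: allow for as much on a next step of the class. On this step itself 7.1 kcal/mol with the median added gives 8.8 kcal/mol, 0.8 kcal/mol from the 9.6 kcal/mol at B3LYP-D3(BJ)/def2-TZVP: within that allowance; the allowance is the longer of the span's two sides, so a step beyond the span's nearer end can still lie within the allowance; with nothing added the two barriers lie 2.5 kcal/mol apart; this step is itself among the 248 steps counted.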